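The bonds to be made and broken lie between the labelled atoms of `CC(=O)[N-:3][N+:7](C)=[CH2:4].[CH:8]#[CH:1]>>CC(=O)[N:3]1[N:7](C)[CH2:4][CH:8]=[CH:1]1`.

The step drawn here, read from left to right, is a 1,3-dipolar cycloaddition of an azomethine imine to an alkyne.

The dipolar partner, `CC(=O)[N-:3][N+:7](C)=[CH2:4]`, is an open chain in which N3, N7 and C4 are the reacting atoms. N3 carries the formal negative charge and is bonded to N7 and to the carbonyl carbon of an acetyl group. N7 carries the formal positive charge; besides its bond to N3, it bears a methyl group and is joined to C4 by a drawn double bond. C4 is a methylene end with two hydrogens. The other partner, `[CH:8]#[CH:1]`, is ethyne: C8 and C1 are joined by a triple bond, each bears one hydrogen, and neither carries a substituent.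

Two bonds form. C4-C8 is a new bond from the methylene end to one alkyne carbon, and N3-C1 is a new bond from the acetyl-bearing nitrogen to the other alkyne carbon. N3 and C4 are the two ends of the three-atom unit, and C8 and C1 are the two ends of the alkyne, so each end of one molecule meets an end of the other. No bond breaks outright. C4-N7 drops to a single bond, and C8-C1, a triple bond as drawn in the alkyne, is drawn as a double bond in the product.

The product, `CC(=O)[N:3]1[N:7](C)[CH2:4][CH:8]=[CH:1]1`, is a neutral five-membered ring of N3, N7, C4, C8 and C1, and both formal charges are gone. N3 bears the acetyl group and N7 the methyl group, C4 is a ring methylene, and C8 and C1 each bear one hydrogen.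

In this class two molecules meet at the saddle point; level, geometries and harmonic frequencies: B3LYP-D3(BJ)/def2-SVP, gas phase; both barriers count from the separated molecules.

Vibrations keep half a quantum each even at absolute zero: the zero-point energy; its change on the way to the saddle point goes into the barrier.

This reaction's barrier: 7.5 kcal/mol in electronic energy, 8.6 kcal/mol with zero-point energy; the correction is +1.1 kcal/mol.

Over 54 counted reactions of the class: a median of +1.0 kcal/mol, +0.7 kcal/mol to +1.2 kcal/mol for four in five.

A margin of 0.3 kcal/mol around the electronic barrier plus 1.0 kcal/mol took in at least four in five of these reactions: keep it for a further reaction.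

Here: 7.5 kcal/mol plus 1.0 kcal/mol makes 8.5 kcal/mol, against 8.6 kcal/mol computed: 0.1 kcal/mol apart, inside the margin.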